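The drawing `COC(=O)[C:7]1=[C:1](c2ccco2)[C@H:5]2CC[C@@H:4]1[C:8]2=[O:3]>>COC(=O)[C:7]1=[CH:4]CC[CH:5]=[C:1]1c1ccco1.[C-:8]#[O+:3]` places two groups beside the reacting atoms: an ester group, a methoxycarbonyl, on C7, and a furan ring, attached through the carbon next to its oxygen, on C1. C7 and C1 are the two ends of the ring's carbon-carbon double bond. C7 is bonded to C4 and C1 to C5, and each of C4 and C5 bears one hydrogen and a methylene group; the two methylene groups are bonded to each other. C4 and C5 are linked a second way through the ketone carbon C8, which is double-bonded to O3 and carries no other group. In the reaction C4-C8 and C5-C8 break in the same step, and C8 departs with O3 as carbon monoxide, a molecule of two atoms in which C8-O3 rises to a triple bond, drawn with a negative charge on C8 and a positive charge on O3. The other molecule formed is a diene in a ring of six carbon atoms. In it C7-C4 rises to a double bond, C5-C1 rises to a double bond, and C1-C7 drops to a single bond. C4 and C5 are now alkene carbons, each bearing one hydrogen. Of this reaction's class 53 reactions are computed by us and summarised on a card (the numbers of one class's reactions, counted together); each is, as drawn, a cheletropic loss of carbon monoxide from a cyclic ketone to a diene; these reactions all start from a norborn-2-en-7-one with hydrogen or a methoxy, methoxycarbonyl, methyl, phenyl or trifluoromethyl group on a double-bond carbon of the ring; their size: 14 to 20 non-hydrogen atoms in all. The card's reactions differ from one another in the group on the other double-bond carbon. Measured from the minimum at the reactant end of the path, every barrier here is an electronic energy at ωB97M-V/def2-TZVP//B3LYP-D3(BJ)/def2-SVP in the gas phase. Eight of ten barriers of the card lie between 36.0 kcal/mol and 39.9 kcal/mol; the median is 37.9 kcal/mol. With each member left out in turn, the median of the others misses its barrier by 1.2 kcal/mol on the mean and comes within two kcal/mol for 81% of them. The estimate for this reaction is 37.9 kcal/mol: the median of the members beside it. Calculated, this reaction's barrier is 36.8 kcal/mol. This barrier lies inside the span in which eight of ten of the card's barriers lie. The estimate came out 1.1 kcal/mol too high, a miss about as large as the card's mean error of 1.2 kcal/mol. The two breaking bonds go by length on the card: the shorter of each reaction with the shorter ones, the longer with the longer; at the saddle point, for the shorter breaking bond (C4-C8 here) the card's middle eight tenths run from 2.03 Å to 2.10 Å, the card's estimate is 2.07 Å, the calculated length 2.08 Å; for the longer breaking bond (C5-C8 here) the card's middle eight tenths run from 2.11 Å to 2.23 Å, the card's estimate is 2.14 Å, the calculated length 2.15 Å.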